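Could you walk me through this step, `CO[C:3](=[S:1])[O:7][c:4]1ccc(Oc2ccccc2)cc1>>CO[C:3]([S:1][c:4]1ccc(Oc2ccccc2)cc1)=[O:7]`, and tell me how high its barrier is?

Gladly: the bond C4-S1 has to form, and the bond C4-O7 has to break. As drawn, from left to right, this step is a 1,3 shift of an aryl group from oxygen to sulfur in O-aryl thiono compounds. Start with the reactant. Its carbon C3 has three neighbours: the oxygen of a methoxy group, joined by a single bond; S1, joined by a double bond; and O7, joined by a single bond. O7 has two neighbours, C3 and C4, and links C3 to a benzene ring. C4 is the ring carbon that holds O7, and its other two neighbours are ring carbons that each bear a hydrogen. The ring carbon para to C4 carries a phenoxy group, whose oxygen joins this ring to a second benzene ring. S1 has C3 as its sole neighbour. Read along the chain, the reacting atoms run S1, C3, O7, C4, and the new bond joins the two ends of that chain. In the product, C4 bears S1 in place of O7, and S1 links C3 to the ring. O7-C3 rises to a double bond, and C3-S1 drops to a single bond, which leaves O7 with C3 as its sole neighbour.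

In the steps of this class one molecule passes through the saddle point; either barrier is a height above the reactant at its lowest located minimum; energies, harmonic frequencies and geometries are from B3LYP-D3(BJ)/def2-SVP, the gas ideal, 1 atm, 298.15 K. The Gibbs free energy of activation is the electronic barrier plus the changes in zero-point energy and thermal enthalpy, plus the entropy term, which is minus the temperature times the change in entropy. The electronic barrier of this step, 44.7 kcal/mol, becomes 44.2 kcal/mol in free energy: the correction amounts to -0.5 kcal/mol. Over 253 counted steps of the class: a median correction of -1.1 kcal/mol, -1.8 kcal/mol to -0.4 kcal/mol for four in five; this step's correction lies inside that range. Expect a further step's barrier in free energy to be its electronic barrier less 1.1 kcal/mol, with a margin of 0.7 kcal/mol, as in at least four of five counted steps of the class. 44.7 kcal/mol less 1.1 kcal/mol leaves 43.6 kcal/mol; computed: 44.2 kcal/mol; the gap, 0.6 kcal/mol, lies inside the margin.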